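Question: for the cycloaddition `CC(=O)O/[CH:8]=[CH:7]/[CH:1]=[CH2:4].O=C[CH:3]=[CH2:6]>>CC(=O)O[C@@H:8]1[CH:7]=[CH:1][CH2:4][CH2:6][C@H:3]1C=O`, how high is the barrier at the level of the geometry, and what does each further level give for the same saddle point?

At the saddle point the reacting atoms C1, C4, C6, C3, C8 and C7 form a ring of six atoms, and every bond that changes lies in it. The diene `CC(=O)O/[CH:8]=[CH:7]/[CH:1]=[CH2:4]` carries the acetoxy group on C8 and ends in the methylene carbon C4. The second molecule, `O=C[CH:3]=[CH2:6]`, carries the aldehyde group on C3 and ends in the methylene carbon C6. Read from the drawn structures, C4-C6 forms and C8-C3 forms, so the product `CC(=O)O[C@@H:8]1[CH:7]=[CH:1][CH2:4][CH2:6][C@H:3]1C=O` holds a six-membered carbon ring. Within the diene, C4-C1 drops to a single bond and C7-C8 drops to a single bond, while C1-C7 rises to a double bond. In the partner, C6-C3 drops to a single bond. The diene reacts in its s-cis shape, and the transition state treated is the exo one. The acetoxy group on C8 and the aldehyde group on C3 end up on neighbouring ring carbons.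

Two things are open. How high does this saddle point stand above the two molecules? What does each other level make of that height and of the reaction energy? All structures, the saddle point and the minima on both sides, were optimised at B3LYP-D3(BJ)/def2-SVP, and every other level is a single point on them. A word on the convention comes before any energy: unless something else is named, an energy here is an electronic energy at B3LYP-D3(BJ)/def2-SVP in the gas phase, and a barrier is counted from the separated molecules.

The level of the geometry yields a barrier in electronic energy above the separated molecules at B3LYP-D3(BJ)/def2-SVP in the gas phase that comes to 9.0 kcal/mol. Beside it stands a reaction energy in electronic energy between the separate, relaxed molecules of the two sides at B3LYP-D3(BJ)/def2-SVP in the gas phase that comes to -43.5 kcal/mol.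

Now the other levels, beginning with those that keep the basis set of the geometry. One of them yields a barrier in electronic energy above the separated molecules at B3LYP/def2-SVP//B3LYP-D3(BJ)/def2-SVP in the gas phase that comes to 18.3 kcal/mol. Against the geometry's own level, going from B3LYP-D3(BJ)/def2-SVP to B3LYP/def2-SVP//B3LYP-D3(BJ)/def2-SVP, in electronic energy in the gas phase, raises the barrier, counted from the separated molecules, by 9.3 kcal/mol. The reaction energy there is a reaction energy in electronic energy between the separate, relaxed molecules of the two sides at B3LYP/def2-SVP//B3LYP-D3(BJ)/def2-SVP in the gas phase that comes to -34.5 kcal/mol. The next single point has a barrier in electronic energy above the separated molecules at ωB97X-D/def2-SVP//B3LYP-D3(BJ)/def2-SVP in the gas phase that comes to 13.0 kcal/mol. As for its shift, going from B3LYP-D3(BJ)/def2-SVP to ωB97X-D/def2-SVP//B3LYP-D3(BJ)/def2-SVP, in electronic energy in the gas phase, raises the barrier, counted from the separated molecules, by 4.0 kcal/mol.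

Then come the three levels with the other basis set. The calculation finds a barrier in electronic energy above the separated molecules at B3LYP-D3(BJ)/def2-TZVP//B3LYP-D3(BJ)/def2-SVP in the gas phase that comes to 13.6 kcal/mol. For this level, going from B3LYP-D3(BJ)/def2-SVP to B3LYP-D3(BJ)/def2-TZVP//B3LYP-D3(BJ)/def2-SVP, in electronic energy in the gas phase, raises the barrier, counted from the separated molecules, by 4.6 kcal/mol. Next in line is a barrier in electronic energy above the separated molecules at PBE0-D3(BJ)/def2-TZVP//B3LYP-D3(BJ)/def2-SVP in the gas phase that comes to 10.6 kcal/mol. Here going from B3LYP-D3(BJ)/def2-SVP to PBE0-D3(BJ)/def2-TZVP//B3LYP-D3(BJ)/def2-SVP, in electronic energy in the gas phase, raises the barrier, counted from the separated molecules, by 1.7 kcal/mol. The remaining single point has a barrier in electronic energy above the separated molecules at ωB97M-V/def2-TZVP//B3LYP-D3(BJ)/def2-SVP in the gas phase that comes to 17.0 kcal/mol. For it, going from B3LYP-D3(BJ)/def2-SVP to ωB97M-V/def2-TZVP//B3LYP-D3(BJ)/def2-SVP, in electronic energy in the gas phase, raises the barrier, counted from the separated molecules, by 8.0 kcal/mol.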